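Student: For `O=[C:2]=[C:8](F)F.CCC(C)(C)[C:6]#[CH:9]>>CCC(C)(C)[C:6]1=[CH:9][C:2](=O)[C:8]1(F)F`, how high is the barrier, when one saddle point can be quoted as several numbers?

Tutor: Start with the bonds. Two have to be made, C8-C6 and C2-C9. None has to be broken as drawn: C8-C2 drops to a single bond, and C9-C6 drops to a double bond. C2 keeps its oxygen and C8 its two fluorines, while C6 carries the branched alkyl group and C9 its hydrogen. The drawn product holds a four-membered ring. As drawn, from left to right, this step is a [2+2] cycloaddition of a ketene with an alkyne to a cyclobutenone.

So what is open? How high does the saddle point stand, in which kind of energy, and counted from where? Unless something else is named, an energy here is an electronic energy at ωB97M-V/def2-TZVP on geometries from B3LYP-D3(BJ)/def2-SVP in the gas phase and a barrier is counted from the separated molecules. On that convention the calculation gives a barrier of 4.6 kcal/mol above the separated molecules, in electronic energy at ωB97M-V/def2-TZVP//B3LYP-D3(BJ)/def2-SVP in the gas phase.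

Now go through the kinds of energy one at a time. Next in line, the step has a barrier of 5.2 kcal/mol above the separated molecules, in electronic energy with zero-point energy at ωB97M-V/def2-TZVP//B3LYP-D3(BJ)/def2-SVP in the gas phase. Going from electronic energy to electronic energy with zero-point energy at B3LYP-D3(BJ)/def2-SVP in the gas phase moves the barrier, counted from the separated molecules, by 0.6 kcal/mol: the two values count as about the same.

The enthalpy of activation is the heat content of the saddle point minus that of the starting molecules, with thermal energy and the pressure-volume term counted in. For this step the computed value is a barrier of 4.8 kcal/mol above the separated molecules, in enthalpy at ωB97M-V/def2-TZVP//B3LYP-D3(BJ)/def2-SVP in the gas phase. Going from electronic energy to enthalpy at B3LYP-D3(BJ)/def2-SVP in the gas phase moves the barrier, counted from the separated molecules, by 0.2 kcal/mol: the two values count as about the same.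

Free energy comes next, and here the step has a barrier of 17.2 kcal/mol above the separated molecules, in free energy (harmonic, 1 atm) at ωB97M-V/def2-TZVP//B3LYP-D3(BJ)/def2-SVP in the gas phase. Going from electronic energy to free energy (harmonic, 1 atm) at B3LYP-D3(BJ)/def2-SVP in the gas phase raises the barrier, counted from the separated molecules, by 12.6 kcal/mol. The treatment of the low modes gives a further value, a barrier of 18.1 kcal/mol above the separated molecules, in free energy (low modes after Grimme, 1 atm) at ωB97M-V/def2-TZVP//B3LYP-D3(BJ)/def2-SVP in the gas phase. Going from electronic energy to free energy (low modes after Grimme, 1 atm) at B3LYP-D3(BJ)/def2-SVP in the gas phase raises the barrier, counted from the separated molecules, by 13.5 kcal/mol.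

What about the standard state? The calculation places a barrier of 15.3 kcal/mol above the separated molecules, in free energy (harmonic, 1 M) at ωB97M-V/def2-TZVP//B3LYP-D3(BJ)/def2-SVP in the gas phase on the step. With the low modes treated as before, the value is a barrier of 16.2 kcal/mol above the separated molecules, in free energy (low modes after Grimme, 1 M) at ωB97M-V/def2-TZVP//B3LYP-D3(BJ)/def2-SVP in the gas phase.

All of these count from the separated molecules. Can the count start anywhere else? The two partners also form a complex, and that minimum is a starting point of its own. Counted from there, the step has a barrier of 8.2 kcal/mol above the complex of the two partners, in electronic energy at ωB97M-V/def2-TZVP//B3LYP-D3(BJ)/def2-SVP in the gas phase. The same saddle point also carries a barrier of 11.4 kcal/mol above the complex of the two partners, in free energy (harmonic, 1 M) at ωB97M-V/def2-TZVP//B3LYP-D3(BJ)/def2-SVP in the gas phase. Counted from the complex of the two partners the barrier in electronic energy at B3LYP-D3(BJ)/def2-SVP in the gas phase is 6.0 kcal/mol higher than counted from the separated molecules. One caution: in a basis of this size each partner borrows the other's basis functions once the two are close, which lowers the complex and the transition state by a few kcal/mol against the separated molecules (basis-set superposition).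

Where does the step lead? It ends at `CCC(C)(C)C1=CC(=O)C1(F)F`. The path shows a reaction energy of -70.7 kcal/mol between the minima at the two ends of the path, in electronic energy at B3LYP-D3(BJ)/def2-SVP in the gas phase. The step has a reaction energy of -71.5 kcal/mol between the minima at the two ends of the path, in electronic energy at ωB97M-V/def2-TZVP//B3LYP-D3(BJ)/def2-SVP in the gas phase.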